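Student: Which atoms of these two molecules join up in this step, and what does each of them carry?

Tutor: Start with what sits on the reacting atoms in `[CH:4]#[N+:8][O-:9].CN(C)C(=O)[C:5]#[N:6]>>CN(C)C(=O)[c:5]1[o:9][n:8][cH:4][n:6]1`.

As drawn, from left to right, this step is a 1,3-dipolar cycloaddition of a nitrile oxide to a cyano group.

The nitrile oxide is a chain of three heavy atoms: C4 carries one hydrogen and nothing else, N8 in the middle has the formal positive charge, and O9 at the other end has the formal negative charge. In the partner, C5 is bonded to the carbonyl carbon of a dimethylamide group, and N6, at the end of the triple bond, carries nothing further. Two bonds form, C4-N6 and O9-C5, and each links one end of the nitrile oxide to one end of the cyano group. C4-N8 drops from a triple bond to a double bond. N6-C5 drops from a triple bond to a double bond as well. The formal charges on N8 and O9 are gone in the product. Its ring runs O9, N8, C4, N6, C5 and back to O9, five atoms in all, with C4 between the two nitrogens.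

Barriers are heights above the separated molecules; one level serves throughout, B3LYP-D3(BJ)/def2-SVP, and the energies are electronic; the structures are the gas-phase ones throughout, and a solvent model is laid on them in single-point calculations.

In the gas phase this step's barrier is 10.3 kcal/mol; in a conductor-like polarizable continuum model of acetonitrile it is 13.6 kcal/mol; the shift with the change of medium is +3.3 kcal/mol.

Across the 66 steps counted in this class, the median of the shifts is +3.7 kcal/mol, and +2.7 kcal/mol to +5.1 kcal/mol is the span of eight in ten; this step is one of the counted; it lies within that span.

With a further step of the class in view, its barrier in the gas phase plus 3.7 kcal/mol stands for the one in the conductor-like model of acetonitrile; the margin that goes with the estimate is 1.4 kcal/mol, the farthest that the span runs from its median; such a margin leaves the continuum model's own error aside.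

This step's barrier by the rule is 10.3 kcal/mol plus 3.7 kcal/mol, which is 14.0 kcal/mol, while the conductor-like model of acetonitrile gives 13.6 kcal/mol, and that leaves 0.4 kcal/mol, inside the margin; with nothing added the gap would be 3.3 kcal/mol.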